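In `C=[C:4]([O:9][C:1](=C)C)[NH2:3]` the oxygen O9 joins two alkenyl carbons. One of them, C4, carries a terminal methylene group and the amino nitrogen N3. The other, C1, carries a terminal methylene group and a methyl group. The products are `C=[C:1](C)[NH2:3]` and `C=[C:4]=[O:9]`. Reading one side against the other, the bond C1-N3 forms, C1-O9 breaks and C4-N3 breaks. The atoms N3, C4, O9 and C1 are the reacting atoms, and at the transition state they make up a ring of four atoms. The isopropenyl group thus passes from oxygen to nitrogen, and the remaining fragment, with C4 and O9 in it, departs as the second product.

From the structures alone, the forecaster reasoned that a shift across four centres should suffer from poor overlap. It reasoned further that nitrogen would have to attack an alkenyl carbon that is unwilling to accept it. The forecaster thought that the lone pair on N3 would start the bonding to C1, and that the methyl-bearing alkene on C1 could ease the transfer somewhat. The barrier was therefore expected to be a demanding one. The forecaster pictured N3 reaching toward C1 while C1-O9 lengthens, so that C1-N3 would change before C4-N3. In the forecaster's view this delay should give the path two stages through a single saddle point, migration and then expulsion of the two-carbon fragment. The forecaster assumed that the products would be the less stable side, and it concluded that the transition state should therefore be late.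

Two conventions are needed for the walk along the path. On the energies, what follows is electronic energy at B3LYP-D3(BJ)/def2-SVP in the gas phase wherever nothing else is named, with each barrier counted from the minimum at the reactant end of the path. On the bonds, by bond order is meant the Wiberg bond order in the IAO basis, by charge the IAO charge.

Where does the summit of the path stand? In the calculation, the transition state lies at 32% of the stretch of the path in which the bonds change. The climb to it comes out as a 57.0 kcal/mol barrier in electronic energy above the minimum at the reactant end of the path at B3LYP-D3(BJ)/def2-SVP in the gas phase. A single-point energy on the same geometry gives a 56.7 kcal/mol barrier in electronic energy above the minimum at the reactant end of the path at ωB97M-V/def2-TZVP//B3LYP-D3(BJ)/def2-SVP in the gas phase. On the height: the blind forecast of 48.0 kcal/mol for the barrier in electronic energy above the minimum at the reactant end of the path at B3LYP-D3(BJ)/def2-SVP in the gas phase was 9.0 kcal/mol too low. The blind forecast that the transition state would be late does not hold: judged by how far the bond changes have come, the transition state is central.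

Past the summit, the thing to look at is the four-membered array itself, with N3 attached to two carbons: at 49% of the stretch of the path in which the bonds change the electronic energy at B3LYP-D3(BJ)/def2-SVP in the gas phase is 44.0 kcal/mol above the minimum at the reactant end of the path, with C1-N3 at 1.58 Å (bond order 0.86), C1-O9 at 2.03 Å (0.16), C4-N3 at 1.55 Å (0.78). What remains to be followed from there is the link between N3 and C4, and the distance that has opened between C1 and O9. Near the product end of the stretch, where the two fragments are separating, at 99% of that stretch the energy is 11.7 kcal/mol, with C1-N3 at 1.41 Å (bond order 1.09), C1-O9 at 2.71 Å (0.00), C4-N3 at 2.25 Å (0.17).

Do the bonds change as a group or in sequence? For the bond that forms, C1-N3 reaches half of its change at 32% of the stretch of the path in which the bonds change, and for the bond between nitrogen and the departing fragment, C4-N3 reaches half of its change at 66% of that stretch. As for the oxygen side, along the path C4-N3 lags behind C1-O9. Regarding the sequence at nitrogen, the blind forecast that C1-N3 would change before C4-N3 along the path holds: along the path C4-N3 lags behind C1-N3. Concerning the number of stages, the forecast that the path would run in two stages does not hold: the path runs in one stage.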